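Start with what the drawing itself says, and nothing beyond it: `FC(F)C1(C(F)F)CC[C:9](=[O+:8][O-:6])CC1>>FC(F)C1(C(F)F)CC[C:9]2(CC1)[O:6][O:8]2`. The carbocycle is a six-membered ring. The two difluoromethyl groups share one ring carbon, the one opposite C9, and two methylene groups flank C9 itself. On C9 stands the chain of two oxygens: O8 is attached to the carbon and carries the formal plus charge, while O6 is the terminal atom and carries the formal minus charge.

What has to change? C9-O6 forms, and C9-O8 drops to a single bond. The two oxygens remain joined on both sides of the arrow, and the product has a three-membered ring of one carbon and two oxygens. The step drawn here, read from left to right, is a closure of a carbonyl oxide to a dioxirane.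

That drawing leaves several things open. Is there an intermediate on the way? The path runs in one stage.

What, then, does the saddle point look like? The calculation locates one with a single imaginary frequency of 423i cm-1. How long is the new bond there, and how long does it end up? The optimised structure has C9-O6 at 2.04 Å at the transition state, and the path ends with C9-O6 at 1.39 Å at the product end of the path.

A length alone tells us little about bonding, and bond orders are needed too. Charges are IAO charges and bond orders are Wiberg bond orders in the IAO basis, at B3LYP-D3(BJ)/def2-SVP. The saddle point shows a bond order of 0.33 for C9-O6 at the transition state and a bond order of 1.37 for C9-O8. How much of the journey does that represent? C9-O6 has covered 5% of the way to its product bond order. This is an early transition state.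

Does charge shift between the two atoms joining up? The calculation starts from C9 with a charge of 0.30 e at the reactant end of the path and O6 with a charge of -0.46 e. The saddle point has C9 with a charge of 0.43 e at the transition state and O6 with a charge of -0.45 e.

Only now does the energy come in, and its terms need defining: energies are given in electronic energy at ωB97M-V/def2-TZVP//B3LYP-D3(BJ)/def2-SVP in the gas phase and a barrier is counted from the minimum at the reactant end of the path, unless something else is named. How high is the climb to this saddle point? The computed answer is a barrier of 20.7 kcal/mol in electronic energy above the minimum at the reactant end of the path at ωB97M-V/def2-TZVP//B3LYP-D3(BJ)/def2-SVP in the gas phase.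

And where does the step end? The closed ring comes out with a -22.7 kcal/mol reaction energy in electronic energy between the minima at the two ends of the path at ωB97M-V/def2-TZVP//B3LYP-D3(BJ)/def2-SVP in the gas phase.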